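`C=C/[CH:9]=[CH:3]\[CH:4]=[CH:2]/[CH2:8]CO`

I start with what stays fixed. Both reactions run along the same carbon chain, C8, C2, C4, C3, C9, and in both H8 leaves C8 and lands on C9. Here is the hydroxymethyl member as drawn: `C=C/[CH:9]=[CH:3]\[CH:4]=[CH:2]/[CH2:8]CO>>C=C[CH2:9]/[CH:3]=[CH:4]\[CH:2]=[CH:8]\CO`. The cyclobutyl member starts from `C=C/C=C\C=C/CC1CCC1`.

I read the bonds off the drawing. H8-C8 breaks. H8-C9 forms. C2-C4 and C3-C9 each drop to a single bond. C8-C2 and C4-C3 each rise to a double bond. All of that is shared, and I commit to this map before I touch a number.

One thing differs: the group on C8. In one reactant it is a hydroxymethyl group. In the other it is a four-membered ring, the cyclobutyl group. That group sits directly on an atom that loses a bond, the very carbon H8 departs from. C9 stands at the other end of the chain.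

My questions are plain. What does the swap do to the barrier? What does the transition state look like at C8? What does it look like at C9?

The barrier comes now, and I fix the convention: energies are given in electronic energy at ωB97M-V/def2-TZVP//B3LYP-D3(BJ)/def2-SVP in the gas phase and a barrier is counted from the reactant at its lowest located minimum, unless something else is named. Going from the cyclobutyl member to the hydroxymethyl member raises the barrier in electronic energy above the reactant at its lowest located minimum at ωB97M-V/def2-TZVP//B3LYP-D3(BJ)/def2-SVP in the gas phase by 2.9 kcal/mol, from 41.9 kcal/mol to 44.8 kcal/mol.

On to the transition state of each member. The swap sits on C8, and I ask about H8-C8 now, reading it beside H8-C9. I also fix my terms: by bond order is meant the Wiberg bond order in the IAO basis, by charge the IAO charge, at B3LYP-D3(BJ)/def2-SVP. I take the cyclobutyl structure: H8-C9 at the transition state of the cyclobutyl member, 1.49 Å, is longer than H8-C8, 1.43 Å. I take the same pair in the other structure: H8-C9 at the transition state of the hydroxymethyl member, 1.47 Å, is longer than H8-C8, 1.43 Å. I set the two structures side by side, distances and charges at once: the two members are about the same in the H8-C9 distance, the H8-C8 distance, the charge on H8, the charge on C8 and the charge on C9, all at the transition state.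

Where on the path does each saddle point sit? The transition state is central in both members.

Now I go to the end of the step. What separates reactant and product in each member? The reaction energy in electronic energy between the reactant and the product, each at its lowest located minimum at ωB97M-V/def2-TZVP//B3LYP-D3(BJ)/def2-SVP in the gas phase for the cyclobutyl member, 2.6 kcal/mol, is lower than that for the hydroxymethyl member, 4.4 kcal/mol.

One pair of barriers remains. The barrier in electronic energy above the reactant at its lowest located minimum at B3LYP-D3(BJ)/def2-SVP in the gas phase for the cyclobutyl member, 39.7 kcal/mol, is lower than that for the hydroxymethyl member, 43.0 kcal/mol.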